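`N#C[C:6]1=[C:10](C#N)[C@@:4]2(c3ncco3)[CH:11]=[CH:3][C@@H:1]1[CH2:2][CH2:9]2`

The bonds to break are C4-C9 and C1-C2 in this reaction: `N#C[C:6]1=[C:10](C#N)[C@@:4]2(c3ncco3)[CH:11]=[CH:3][C@@H:1]1[CH2:2][CH2:9]2>>N#C[c:6]1[c:10](C#N)[c:4](-c2ncco2)[cH:11][cH:3][cH:1]1.[CH2:2]=[CH2:9]`. As drawn, from left to right, this step is a retro-Diels-Alder loss of an alkene from a bicyclooctadiene to an arene.

The left side is one molecule, a bicyclic diene in which C1 and C4 are joined by three bridges. One bridge runs through C6 and C10, which are double-bonded and carry one cyano group each. Another runs through C11 and C3, also double-bonded, with one hydrogen on each carbon. The remaining bridge is the saturated pair C9 and C2, both methylene carbons, with C9 attached to C4 and C2 attached to C1. C4 carries an oxazole ring, attached through the ring carbon that lies between oxygen and nitrogen, and C1 carries one hydrogen.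

The right side holds two molecules. One is ethene, made up of C2 and C9 with their hydrogens, and C2-C9 rises to a double bond. The other is a benzene ring with cyano groups on C6 and C10, the oxazole ring on C4, and one hydrogen each on C1, C3 and C11. No pair of atoms that stands apart on the left is bonded on the right. C4-C10, C4-C11, C6-C1 and C1-C3, drawn single on the left, gain double-bond character in the benzene ring. C10-C6 and C3-C11, drawn double on the left, become bonds of that same ring.

One set of geometries, optimised at B3LYP-D3(BJ)/def2-SVP, serves both levels; the comparison is of electronic energies in the gas phase; a reaction energy is the difference between the separate, relaxed molecules of the two sides. At B3LYP/def2-SVP this step's reaction energy is -8.4 kcal/mol; at B3LYP-D3(BJ)/def2-SVP it is 0.0 kcal/mol, a shift of +8.4 kcal/mol. For this class (149 counted steps), shifts run from +7.2 kcal/mol to +9.4 kcal/mol in eight cases of ten, with a median of +8.0 kcal/mol; among those counted, this step lies inside that span. For a further step in this class, the class's rule gives its reaction energy at B3LYP-D3(BJ)/def2-SVP as the one at B3LYP/def2-SVP plus 8.0 kcal/mol; the margin is 1.4 kcal/mol, as far as that span reaches from the median; such a margin covers the move from one level to the other and says nothing of the error left at the second. Worked on this step, -8.4 kcal/mol plus 8.0 kcal/mol makes -0.4 kcal/mol; the calculation at B3LYP-D3(BJ)/def2-SVP has 0.0 kcal/mol, 0.4 kcal/mol away, inside the margin.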